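Study notes. Reading `C[CH2:3][O:7][C:5](=O)[O:4]N>>C[CH2:3][O:4]N.O=[C:5]=[O:7]` as drawn: C3 is the methylene carbon of an ethyl group, and O7 ties it to C5. C5 also carries a carbonyl oxygen and O4, and O4 bears an amino group on its other side.

What changes in this step is this: a carbon-oxygen bond forms, two carbon-oxygen bonds break and a carbon-oxygen single bond becomes a double bond; the class of this step holds steps that start from one molecule, taken from two public data sets and computed anew, that share one pattern of such changes with it. The class takes in which changing bonds share an atom and leaves out all else in a structure; in size the members go up to 10 non-hydrogen atoms.

The reactant `C[CH2:3][O:7][C:5](=O)[O:4]N` is one open chain, and neither it nor the products carry a formal charge. Four bonds change, all among C3, O4, C5 and O7. C3-O7 breaks and C5-O4 breaks. C3-O4 forms, and C5-O7 rises to a double bond. At the saddle point these reacting atoms form a ring of four atoms. The step ends with two molecules. In `C[CH2:3][O:4]N` the new C3-O4 bond gives O4 the ethyl group, so O4 now bears ethyl and amino. The other product, `O=[C:5]=[O:7]`, is carbon dioxide: C5 now bears two double bonds, one to O7 and one to the former carbonyl oxygen.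

B3LYP-D3(BJ)/def2-SVP, gas phase, for energies, geometries and harmonic frequencies alike; in this class one molecule passes through the saddle point, and both barriers count from the minimum at the reactant end of the path. A barrier with zero-point energy is the electronic barrier plus the change in the energy that vibrations retain at absolute zero. In electronic energy the barrier is 62.9 kcal/mol, with zero-point energy 59.7 kcal/mol: this step's correction comes to -3.2 kcal/mol. Four in five of 110 counted steps of the class show a correction from -3.4 kcal/mol to -1.6 kcal/mol, median -2.7 kcal/mol; this step's correction lies inside that range. A margin of 1.1 kcal/mol around the electronic barrier less 2.7 kcal/mol took in at least four in five of these steps: keep it for a further step. Here: 60.2 kcal/mol with the median correction, 59.7 kcal/mol by the calculation: 0.5 kcal/mol apart, inside the margin.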